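Take the step as drawn, `O=c1o[cH:1][cH:4][cH:6][cH:2]1.c1cc([CH:7]=[CH2:8])cs1>>O=C1O[C@@H:1]2[CH:4]=[CH:6][C@H:2]1[C@@H:7](c1ccsc1)[CH2:8]2`, and ask what has to be made and what has to be broken. Two new bonds have to form, C2-C7 and C1-C8, and no bond is drawn as breaking. In the pyrone, C1 is bonded to the ring oxygen and C2 to the carbonyl carbon. In the alkene, C7 carries the thiophene ring and C8 is the methylene end. On the product side, C7-C8 drops to a single bond, C4-C1 and C2-C6 drop to single bonds, and C6-C4 rises to a double bond. The product holds a new six-membered carbon ring, C1, C4, C6, C2, C7 and C8, with the ester group as a bridge between C1 and C2.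

The step drawn here, read from left to right, is a Diels-Alder reaction of a 2-pyrone with an alkene.

What has to be known about any number for this step? First, where its structures come from. The saddle point and the minima on both sides were optimised at B3LYP-D3(BJ)/def2-SVP, and M06-2X/def2-TZVP and ωB97X-D/6-311+G(d,p) are single points on those geometries. Three questions stand open. What does each of these two levels do to the barrier? How high is the barrier at each level? And what is the reaction energy at each?

A number also needs its convention: unless the sentence names something else, read every energy as electronic energy at B3LYP-D3(BJ)/def2-SVP in the gas phase and every barrier as measured from the separated molecules.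

The first question concerns the change of level alone. Going from B3LYP-D3(BJ)/def2-SVP to M06-2X/def2-TZVP//B3LYP-D3(BJ)/def2-SVP, in electronic energy in the gas phase, raises the barrier, counted from the separated molecules, by 4.2 kcal/mol. The second single point has to be asked on its own. Going from B3LYP-D3(BJ)/def2-SVP to ωB97X-D/6-311+G(d,p)//B3LYP-D3(BJ)/def2-SVP, in electronic energy in the gas phase, raises the barrier, counted from the separated molecules, by 4.2 kcal/mol.

A shift leaves the height itself unstated, and the sceptic wants that too. With the saddle point and the minima on both sides kept as optimised at B3LYP-D3(BJ)/def2-SVP, the barrier in electronic energy above the separated molecules in the gas phase comes to 14.7 kcal/mol at B3LYP-D3(BJ)/def2-SVP, 18.9 kcal/mol at M06-2X/def2-TZVP and 18.9 kcal/mol at ωB97X-D/6-311+G(d,p).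

The other end of the path still needs its number. For the step as drawn, the calculation gives a reaction energy of -23.0 kcal/mol at B3LYP-D3(BJ)/def2-SVP in the gas phase, in electronic energy, between the separate, relaxed molecules of the two sides. Next comes a reaction energy of -24.7 kcal/mol at M06-2X/def2-TZVP//B3LYP-D3(BJ)/def2-SVP in the gas phase, in electronic energy, between the separate, relaxed molecules of the two sides. The third value is a reaction energy of -28.3 kcal/mol at ωB97X-D/6-311+G(d,p)//B3LYP-D3(BJ)/def2-SVP in the gas phase, in electronic energy, between the separate, relaxed molecules of the two sides.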